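What a forecaster could see in this case was limited to the structures, the bonds that change, the level, the medium and the question asked; no number of the calculation was in view. The step is drawn as `COC(=O)C[N+:6](=[CH2:3])[O-:2].C1CC1[CH:4]=[CH2:5]>>COC(=O)C[N:6]1[CH2:3][CH2:5][C@@H:4](C2CC2)[O:2]1`. As drawn, from left to right, this step is a 1,3-dipolar cycloaddition of a nitrone to an alkene. Partner A is `[CH2:3]=[N+:6]([O-:2])CC(=O)OC`, which bears O2, C3 and N6, and partner B is `[CH2:5]=[CH:4]C1CC1`, which bears C4 and C5.

The drawing alone settles the connectivity of the product. N6 is bonded to O2 and to C3, C3 to C5, C5 to C4, and C4 back to O2, so a ring of five atoms closes. Two bonds form: C3-C5 joins the nitrone carbon to the terminal methylene of the alkene, and O2-C4 joins the nitrone oxygen to the carbon that bears the cyclopropyl group. C3-N6 drops to a single bond, as does C5-C4. The ester-bearing methylene stays on N6 throughout.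

The forecaster reasoned that the carbon termini would overlap more effectively, and that lone-pair repulsion with the developing bond would hold the oxygen end back. The forecaster expected the O2-C4 distance to exceed the C3-C5 distance at the saddle point. The forecaster judged that both distances would stay above those of the final single bonds. It concluded that a strongly exothermic ring formation would go with an early transition state. It expected the joining of two molecules to add a cost in free energy to the electronic barrier of a simple nitrone and a neutral alkene.

The geometry comes first. The optimised structure of the saddle point has C3-C5 at 2.15 Å at the transition state. The forecast of 2.20 Å for C3-C5 was 0.05 Å too long, which counts as a hit. On the oxygen side, the same structure has O2-C4 at 2.23 Å. The forecast of 2.35 Å for O2-C4 was 0.12 Å too long, which counts as a hit. The closed ring has C3-C5 at 1.55 Å at the product end of the path and O2-C4 at 1.45 Å. Along the path the bonds change in one stage.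

How far have the two new bonds come at the saddle point? Here, by bond order is meant the Wiberg bond order in the IAO basis, by charge the IAO charge, at B3LYP-D3(BJ)/def2-SVP. The structure carries a bond order of 0.41 for C3-C5 at the transition state and a bond order of 0.29 for O2-C4. The bonds already present in the partners stand at a bond order of 1.35 for C3-N6, a bond order of 1.53 for C5-C4 and a bond order of 1.22 for N6-O2. C3-C5 has made 41% of its change in bond order, and O2-C4 has made 31% of its change in bond order. The two forming bonds have made 36% of their change in bond order on average. The blind forecast that the transition state would be early holds: the transition state is early.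

The frontier orbitals of the separated partners come next. The gap from the HOMO of partner A to the LUMO of partner B at B3LYP-D3(BJ)/def2-SVP, 6.7 eV, is larger than the gap from the HOMO of partner B to the LUMO of partner A at B3LYP-D3(BJ)/def2-SVP, 5.6 eV. Electron flow between the partners is recorded in the charges: partner B has given up 0.05 e of charge at the transition state, and partner A has taken up 0.05 e of charge at the transition state.

Now the energies. What follows is free energy (harmonic, 1 atm) at ωB97M-V/def2-TZVP on geometries from B3LYP-D3(BJ)/def2-SVP in the gas phase, with each barrier counted from the separated molecules, wherever nothing else is named. The ring closure comes with a -19.3 kcal/mol reaction energy in free energy (harmonic, 1 atm) between the separate, relaxed molecules of the two sides at ωB97M-V/def2-TZVP//B3LYP-D3(BJ)/def2-SVP in the gas phase. The electronic cost of reaching the saddle point divides into three terms: the 14.8 kcal/mol of electronic energy to distort partner A, the 6.4 kcal/mol of electronic energy to distort partner B and the electronic interaction energy of -16.4 kcal/mol between them add up to the barrier of 4.8 kcal/mol in electronic energy above the separated molecules at B3LYP-D3(BJ)/def2-SVP in the gas phase. In free energy, the step has a barrier that comes to 25.3 kcal/mol in free energy (harmonic, 1 atm) above the separated molecules at ωB97M-V/def2-TZVP//B3LYP-D3(BJ)/def2-SVP in the gas phase. The blind forecast of 25.5 kcal/mol for the barrier in free energy (harmonic, 1 atm) above the separated molecules at ωB97M-V/def2-TZVP//B3LYP-D3(BJ)/def2-SVP in the gas phase was 0.2 kcal/mol too high, which counts as a hit.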